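`O=c1o[cH:5][c:6](C(F)(F)F)[cH:4][cH:2]1.Br[C:1]#[CH:3]>>O=C1O[C@@H:5]2[C:6](C(F)(F)F)=[CH:4][C@H:2]1[CH:3]=[C:1]2Br`

`O=c1o[cH:5][c:6](-c2ccccc2)[cH:4][cH:2]1.Br[C:1]#[CH:3]>>O=C1O[C@H:5]2[C:6](c3ccccc3)=[CH:4][C@@H:2]1[CH:3]=[C:1]2Br`

The two reactions shown share their class: either one, taken from left to right as drawn, is a Diels-Alder reaction of a 2-pyrone with an alkyne.

The single change between the two drawings is the group on C6: the trifluoromethyl member has a trifluoromethyl group there, the phenyl member a phenyl group. The left-hand side of each reaction holds two molecules: a pyrone and an alkyne. The pyrone is a six-membered ring with one ring oxygen and a carbonyl carbon. The alkyne has bromine on C1 and hydrogen on C3. The right-hand side holds one bridged bicyclic molecule.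

For both members, the right-hand side has two bonds that the left-hand side lacks: C2-C3 and C5-C1. C2 and C5 are the bridgehead atoms of the product. No pair of atoms loses its bond altogether. Written with localised double bonds, the pyrone has them at C2-C4 and C6-C5. C2-C4 drops to a single bond, and C6-C5 drops to a single bond. C4-C6 rises to a double bond. C3-C1 is triple on the left and double on the right.

On the left-hand side, the changed group stands on C6, a ring carbon bonded to C4 and C5. C5 takes one of the new bonds, which puts the group next to that atom. C2 takes the other new bond and lies two bonds from C6. On the right-hand side, the group stands on C6 of the double bond C4-C6, and C6 is bonded to the bridgehead C5. C5 also carries C1, the carbon with the bromine.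

A reaction energy is, for both members, the difference between the separate, relaxed molecules of the two sides, left-hand side subtracted from right-hand side; reaction energies are ranked with their signs, the more negative being the lower, and not ranked at 1.0 kcal/mol or less apart; reactants and products keep the structures optimised at B3LYP-D3(BJ)/def2-SVP, at whichever level their energy is computed; gas phase and electronic energy are common to the four reaction energies.

At B3LYP-D3(BJ)/def2-SVP, -43.6 kcal/mol is computed as the reaction energy of the trifluoromethyl member, -45.1 kcal/mol as that of the phenyl member: a difference of 1.5 kcal/mol, and the phenyl member lies lower.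

For the reaction energy at ωB97M-V/def2-TZVP the calculation returns -45.4 kcal/mol for the trifluoromethyl member and -46.9 kcal/mol for the phenyl member; the difference comes to 1.5 kcal/mol, and the lower value belongs to the phenyl member.

Run the phenyl member's reaction forwards and the trifluoromethyl member's backwards, on paper: the energy of that exchange is the phenyl member's reaction energy less the trifluoromethyl member's.

Between B3LYP-D3(BJ)/def2-SVP and ωB97M-V/def2-TZVP the shifts in reaction energy are -1.8 kcal/mol for the trifluoromethyl member, -1.8 kcal/mol for the phenyl member: the difference stays at -1.5 kcal/mol, the same to the tenth.

The count for this class covers 550 pairs built from 320 reactions: a reaction energy shifts by 2.0 kcal/mol in the median, a difference by 0.4 kcal/mol (sizes only); eight in ten differences change by 0.9 kcal/mol at most; ranking is possible at B3LYP-D3(BJ)/def2-SVP for 430 pairs: at ωB97M-V/def2-TZVP the ranking comes out the same in 405, opposite in none, too close to call in 25; the pairs counted for the class include this pair.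

On a further pair from this class, estimate the difference at ωB97M-V/def2-TZVP by the one at B3LYP-D3(BJ)/def2-SVP; eight times out of ten the two lie within 0.9 kcal/mol; the ranking is kept in 405 of 430 ranked pairs; for a single reaction energy the median shift is 2.0 kcal/mol: at least twice a difference's 0.4 kcal/mol; what is measured is the change of level, not the error of either level.

In this pair the difference is the same to the tenth at both settings, within the rule's 0.9 kcal/mol; the phenyl member stays the lower member, at B3LYP-D3(BJ)/def2-SVP and at ωB97M-V/def2-TZVP.

How often such an estimate holds was counted on some computed cases of the class; for further cases it may hold less often.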